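`Brc1ccc([C@H:3]2[CH:1]=[CH:7][CH2:5][N:4]=[N:9]2)cc1>>Brc1ccc(/[CH:3]=[CH:1]\[CH:7]=[CH2:5])cc1.[N:4]#[N:9]`

`c1cc([C@@H:3]2[CH:1]=[CH:7][CH2:5][N:4]=[N:9]2)co1>>c1cc(/[CH:3]=[CH:1]\[CH:7]=[CH2:5])co1.[N:9]#[N:4]`

One class holds both reactions shown: taken from left to right as drawn, either one is a retro-Diels-Alder loss of dinitrogen from a 3,6-dihydropyridazine to a diene.

In the 4-bromophenyl member and the 3-furyl member alike, the left-hand side is a single molecule built on one six-membered ring with two adjacent nitrogen atoms. In ring order its atoms are C3, C1, C7, C5, N4 and N9, with double bonds at C1-C7 and N4-N9. The right-hand side of each reaction holds two molecules: a diene whose four carbon atoms run C3, C1, C7, C5, and dinitrogen, made up of N4 and N9. The bonds C3-N9 and C5-N4 break, and with them the ring is gone. C3-C1 rises to a double bond, and C7-C5 rises to a double bond. C1-C7 drops to a single bond. N4-N9 rises to a triple bond. The one group that is changed is the group on C3: 4-bromophenyl in the 4-bromophenyl member, 3-furyl in the 3-furyl member. On the left-hand side it is attached directly to C3, an atom whose bonds change, with N9 as a ring neighbour. On the right-hand side it is attached to the same atom, now one end of the diene.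

Neither the level nor the medium changes: each number is a reaction energy at B3LYP-D3(BJ)/def2-SVP in the gas phase; reaction energies are ranked with their signs, the more negative being the lower, and not ranked at 1.0 kcal/mol or less apart; neither kind of energy has structures of its own: structures and harmonic frequencies are those of B3LYP-D3(BJ)/def2-SVP; both reaction energies are defined alike: the difference between the separate, relaxed molecules of the two sides, with the left-hand side subtracted; free energy is meant at 298.15 K, with each molecule as an ideal gas at 1 atm; one molecule ends as two in both reactions: translation and rotation are gained at the cost of vibration, a gain of entropy that the free energy counts and the electronic energy does not.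

For the reaction energy in electronic energy the calculation returns -35.0 kcal/mol for the 4-bromophenyl member and -36.5 kcal/mol for the 3-furyl member: a difference of 1.5 kcal/mol, and the 3-furyl member lies lower.

In free energy the 4-bromophenyl member shows a reaction energy of -49.8 kcal/mol, the 3-furyl member one of -51.3 kcal/mol; the two differ by 1.5 kcal/mol, with the 3-furyl member the lower.

The difference, the 3-furyl member's reaction energy less the 4-bromophenyl member's, is itself a reaction energy: that of a formal exchange, the 3-furyl member's reaction run forwards and the 4-bromophenyl member's run backwards.

Between electronic energy and free energy the shifts in reaction energy are -14.8 kcal/mol for the 4-bromophenyl member, -14.8 kcal/mol for the 3-furyl member; the difference is -1.5 kcal/mol both times: unchanged to the tenth.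

The count for this class covers 315 pairs built from 253 reactions: a pair's difference changes by a median of 0.4 kcal/mol, against 14.8 kcal/mol for a reaction energy alone, both as sizes; in eight pairs out of ten the change is 0.8 kcal/mol or less; ranking is possible in electronic energy for 240 pairs: in free energy the ranking comes out the same in 216, opposite in none, too close to call in 24; the pairs counted for the class include this pair.

On a further pair from this class, no correction is applied: the difference in electronic energy is taken over in free energy, and eight times out of ten that misses by 0.8 kcal/mol or less; in 216 of the 240 ranked pairs the lower member stays the same; a difference changes by 0.4 kcal/mol in the median, a reaction energy on its own shifts by 14.8 kcal/mol: at least twice as much; agreement between the two settings is counted; the accuracy of the harmonic treatment is a separate matter.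

The rule holds exactly here: the difference is the same to the tenth at both settings; the ranking is the same both times: the 3-furyl member lies lower in electronic energy and in free energy.

How often such an estimate holds was counted on some computed cases of the class; for further cases it may hold less often.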